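In `O=[C:8]1[C@@H:6]2[CH:3]=[CH:11][C@:1](C(F)(F)F)([O:10]1)[CH:4]=[C:7]2CO>>O=[C:8]=[O:10].OC[c:7]1[cH:6][cH:3][cH:11][c:1](C(F)(F)F)[cH:4]1`, which bonds have to be made and which broken between the labelled atoms?

The step drawn here, read from left to right, is a retro-Diels-Alder loss of carbon dioxide from the bicyclic adduct of a 2-pyrone and an alkyne.

What is the reactant? It is a bicyclic molecule with two bridgehead carbons, C1 and C6, joined by three bridges. The first bridge holds the C3-C11 double bond, with C3 bonded to C6 and C11 bonded to C1. The second holds the C7-C4 double bond, with C7 bonded to C6 and C4 bonded to C1. The third is an ester bridge: C8 carries the carbonyl oxygen and is bonded to C6, and O10 links C8 to C1.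

What sits at the reacting atoms? C1 bears the trifluoromethyl group, and C6 bears one hydrogen. C7 bears the hydroxymethyl group, and C3, C11 and C4 bear one hydrogen each. Neither of the two groups changes a bond in this step.

Which bonds break, and which form? Two bonds break: C6-C8 and C1-O10. Both are single bonds from a bridgehead into the ester bridge, and their loss frees that bridge as one unit. No bond forms between atoms that are apart in the reactant; every other change is one of order, on a bond already present.

Which bonds change order? C6-C3, C6-C7, C11-C1 and C1-C4 are single in the reactant and gain double-bond character. C3-C11 and C7-C4 are double in the reactant and lose double-bond character. O10-C8 rises to a double bond.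

What is new in the products? C1, C4, C7, C6, C3 and C11 now make up a benzene ring, in which C4 stands between the carbon bearing the hydroxymethyl group and the carbon bearing the trifluoromethyl group. The ester bridge has become carbon dioxide, with C8 doubly bonded to each of its two oxygens.

In this class one molecule passes through the saddle point; level, geometries and harmonic frequencies: B3LYP-D3(BJ)/def2-SVP; an ideal gas, 298.15 K, 1 atm; barriers count from the reactant at its lowest located minimum. The Gibbs free energy of activation is the electronic barrier plus the changes in zero-point energy and thermal enthalpy, plus the entropy term, which is minus the temperature times the change in entropy. This reaction's barrier: 14.7 kcal/mol in electronic energy, 12.8 kcal/mol in free energy; the correction is -1.9 kcal/mol. One molecule keeps its translation and nearly all its rotation: the entropy term alone comes to -0.6 kcal/mol. Four in five of 163 counted reactions of the class show a correction from -2.2 kcal/mol to -1.5 kcal/mol, median -1.9 kcal/mol; here it lies inside that range. Among these reactions a correction of -1.9 kcal/mol brought the electronic barrier to the one in free energy, within a margin of 0.4 kcal/mol, in at least four cases in five. For this reaction the median correction gives 12.8 kcal/mol, the computed barrier 12.8 kcal/mol: a gap of 0.0 kcal/mol, inside the margin.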